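In the reaction `CCC/[C:3](C)=[S+:5]/[O-:2].FC(F)(F)C[C:7]#[CH:4]>>CCC[C@:3]1(C)[S:5][O:2][CH:4]=[C:7]1CC(F)(F)F`, two bonds have to be made, C3-C7 and O2-C4, and no bond has to break outright. C3-S5 drops to a single bond, and C7-C4, a triple bond in the alkyne, drops to a double bond. S5-O2 is drawn as a single bond on both sides of the arrow, with a formal positive charge on S5 and a formal negative charge on O2 in the reactant and neither charge in the product. One partner, `CCC/[C:3](C)=[S+:5]/[O-:2]`, offers a chain of three atoms, C3, S5 and O2: C3 bears a methyl group and a propyl group and is double-bonded to S5, and S5 carries O2. The other partner, `[CH:4]#[C:7]CC(F)(F)F`, is a terminal alkyne: C4 carries the hydrogen, and C7 carries the methylene group that links it to the trifluoromethyl group. The two ends of the chain, C3 and O2, are the atoms that meet the alkyne: C3 ends up bonded to C7, the substituted carbon, and O2 ends up bonded to C4, the carbon with the hydrogen. At the saddle point the reacting atoms form a ring of five atoms. In the product `CCC[C@:3]1(C)[S:5][O:2][CH:4]=[C:7]1CC(F)(F)F` the ring runs from C3 through S5, O2, C4 and C7 back to C3, five ring atoms in all. C3 is now a stereocentre bearing the methyl group, the propyl group, S5 and C7. C4 keeps its hydrogen, C7 keeps its side chain, and the bond between them is the one double bond of the ring. How high is the barrier to closing this ring? Energies are electronic, at B3LYP-D3(BJ)/def2-SVP; the barrier is counted from the complex of the two partners; each number in a solvent rests on single points at the gas-phase geometries and is set against the gas phase; 0.5 kcal/mol or less counts as about the same. The calculation gives the ring closure a barrier of 20.8 kcal/mol in the gas phase. In the conductor-like model acetonitrile raises the barrier by 1.8 kcal/mol and toluene raises it by 0.9 kcal/mol. In SMD acetonitrile raises the barrier by 1.3 kcal/mol and toluene raises it by 0.5 kcal/mol: the second counts as about the same as in the gas phase. Which of the two continuum models is used, the conductor-like one or SMD, moves the barrier by no more than 0.5 kcal/mol for either solvent. The charges are IAO charges. The labelled atoms are C3, S5 and O2 of the one partner and C4 and C7 of the other; at them C3-C7 and O2-C4 form, C3-S5 drops to a single bond, C7-C4 drops to a double bond, and S5-O2 is drawn single throughout. The labelled atoms bear 0.44 e less charge, whatever its sign, at the transition state than at the reactant end of the path. Take 100 steps computed alike whose labelled atoms bear over 0.10 e less charge, signs aside, at the transition state: acetonitrile in the conductor-like model lowers the barrier in 31 of them, leaves it about the same in 35 and raises it in 34; this step is among the 34 with the higher barrier; in SMD acetonitrile raises this step's barrier. The def2-SVP basis is too small for the bonds of oxidised sulfur. This step's gas-phase barrier is better taken from ωB97M-V/def2-TZVP, which on the same geometries gives 28.5 kcal/mol.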